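The groups on the reacting atoms can be read off the drawn reaction, `N#Cc1cccc([C:8]#[N+:7][O-:3])c1.COC(=O)[C:1]#[C:4]C(F)(F)F>>COC(=O)[c:1]1[c:8](-c2cccc(C#N)c2)[n:7][o:3][c:4]1C(F)(F)F`. The step drawn here, read from left to right, is a 1,3-dipolar cycloaddition of a nitrile oxide to an alkyne. The left side holds two molecules. The first, `N#Cc1cccc([C:8]#[N+:7][O-:3])c1`, is the nitrile oxide: C8 is attached directly to a benzene ring that bears a cyano group meta to it. C8 is also triply bonded to N7, which carries a formal positive charge and is joined to O3, which carries a formal negative charge. The second, `COC(=O)[C:1]#[C:4]C(F)(F)F`, is the alkyne, with a triple bond between C1 and C4. C1 bears a methyl ester group through its carbonyl carbon, and C4 bears a trifluoromethyl group, so the two alkyne ends carry different groups and neither carries a hydrogen. The right side holds one molecule, `COC(=O)[c:1]1[c:8](-c2cccc(C#N)c2)[n:7][o:3][c:4]1C(F)(F)F`, with a five-membered ring made of C1, C8, N7, O3 and C4. Two bonds form: C8-C1 joins the aryl-bearing carbon to the ester-bearing alkyne carbon, and O3-C4 joins the oxygen to the carbon with the trifluoromethyl group. As drawn, no atom leaves and no pair of bonded atoms comes apart. C8-N7 is triple on the left and drawn as a double bond in the ring, and C1-C4 is drawn the same way. N7 and O3 are formally neutral in the product. In this class two molecules become one; both reaction energies are taken between the separate, relaxed molecules of the two sides, the reactant side's energy being taken off the product side's; a single level serves throughout, B3LYP-D3(BJ)/def2-SVP in the gas phase, for geometries and harmonic frequencies too. The electronic reaction energy of this step, -84.8 kcal/mol, becomes -80.8 kcal/mol with zero-point energy: the correction amounts to +4.0 kcal/mol. Joining two molecules into one turns part of their free motion into vibrations; each vibration holds zero-point energy even at absolute zero, and the product side carries more of that energy. Over all 22,029 computed steps in which two molecules become one, whatever their class, none larger than 28 non-hydrogen atoms, the median correction is +4.5 kcal/mol, four in five from +3.4 kcal/mol to +5.6 kcal/mol; for a similar step of a class not counted here: add 4.5 kcal/mol to its electronic reaction energy; margin 1.1 kcal/mol. That margin comes from the classes counted, most of them cycloadditions, and holds less often outside them. For the 231 steps counted in this class alone the correction has a median of +4.7 kcal/mol and spans +3.9 kcal/mol to +5.1 kcal/mol in four cases of five; the step told here stands inside that range. The class's rule gives a further step's reaction energy with zero-point energy as its electronic reaction energy plus 4.7 kcal/mol, give or take 0.8 kcal/mol, that range's farthest reach from its median; neither margin says how accurate a reaction energy is at this level: each measures the spread of the correction. The coarser rule, worked on this step, gives -80.3 kcal/mol where the calculation has -80.8 kcal/mol: 0.5 kcal/mol apart, inside the coarser rule's margin of 1.1 kcal/mol. With the class known, -84.8 kcal/mol plus 4.7 kcal/mol comes to -80.1 kcal/mol, which leaves 0.7 kcal/mol to the computed -80.8 kcal/mol, inside the class's margin of 0.8 kcal/mol; of the two the rule by the count of molecules lands nearer.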